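On seeing `[OH:4][C@H](c1ccccn1)[C@]1(C[C@@H](O)C1)c1cccc(C(F)(F)F)c1.c1n(cc[n+:7]1[C:1](C)=O)C.[O-:8]C(C)=O>>c1ccc([C@]2([C@H]([O:4][C:1](C)=O)c3ncccc3)C[C@H](C2)O)cc1C(F)(F)F.[OH:8]C(=O)C.c1n(cc[n:7]1)C`, the forecaster thought that C1 should be very electrophilic, because the cationic ring should polarise the carbonyl strongly. The change drawn is an acyl transfer from an acyl imidazolium ion to an alcohol, with a carboxylate taking the proton. The forecaster saw the structures, the changing bonds, the method and the questions, and no number.

What can be read off the drawing before anything is argued? C1 carries a methyl group and the carbonyl oxygen, and it is bonded to N7 of the methylimidazolium ring, which bears the positive charge. O4 carries H4 and stands on the carbon that bears the pyridyl ring. That carbon is bonded to a quaternary carbon of the four-membered ring, and the same quaternary carbon bears the aryl group with its trifluoromethyl substituent. O8 belongs to the acetate. O4-C1 forms, H4-O8 forms, C1-N7 breaks and O4-H4 breaks.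

How high would the barrier be? The forecaster judged neutral methylimidazole an excellent leaving group. It expected the reactants in the gas phase to lie as a tightly bound ion pair. It reasoned that part of that electrostatic stabilisation must be given up as the charge reorganises, so the barrier should not vanish despite a strongly exergonic change. It also expected some added cost at the carbinol carbon flanked by the pyridyl ring and the quaternary centre.

What would the transition state look like? The forecaster pictured H4 past the centre between O4 and O8, with O4-H4 stretched. It reasoned that acetate in the gas phase should be a very strong base and an oxonium-like oxygen very acidic. The forecaster expected C1 to turn tetrahedral-like on addition of O4. It argued that the cationic nitrogen should then be a very good leaving group, so C1-N7 should be stretched beyond its length in the reactant but should not be broken.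

What has to be known next is the height of the barrier. A neural network potential named OrbMol v2 yielded both geometries and energies. The potential imitates ωB97M-V with def2-TZVPD. A small network taught on similar steps at the potential's target DFT level corrected each electronic energy. Values are gas-phase electronic energy, counted from the path's first minimum; in that minimum the molecules form a single complex. For this step the computation yields an 8.8 kcal/mol barrier. The blind forecast of 13.0 kcal/mol for the barrier turned out 4.2 kcal/mol too high. A single arrangement and conformer of the partners was followed, and a lower one may exist.

What separates the two sides in energy? The step comes with a -27.2 kcal/mol reaction energy, between the path's two minima, with the products together as one complex.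

Now the geometry: which distances mark the forming bonds? The optimised structure shows O4-C1 at 2.07 Å in the transition state, beside an O4-C1 separation of 1.35 Å at the path's product end. For the proton and O8, the computed structures show an H4-O8 length of 1.15 Å at the saddle point, beside an H4-O8 separation of 1.01 Å in the path's last minimum. How strongly are these atoms bonded at the saddle point? Bond orders are of Wiberg's kind, taken from GFN2-xTB. The saddle point carries an O4-C1 bond order of 0.27 at the saddle point and an H4-O8 bond order of 0.50. And the bonds that break? They show a C1-N7 bond order of 0.84 and an O4-H4 bond order of 0.33.

The length of the bond to the ring nitrogen needs its own look. The calculation sets C1-N7 at 1.47 Å at the reactant end of the path beside a C1-N7 separation of 1.51 Å in the transition state. The guess of 1.62 Å for C1-N7 lay 0.11 Å too long.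

That leaves the bond from O4 to the proton. The structures carry O4-H4 at 1.02 Å at the reactant end and O4-H4 at 1.27 Å in the transition structure. The guess of 1.20 Å for O4-H4 turned out 0.07 Å too short. Zero-point energy is missing from the electronic energies, and a hydrogen moves in this step. Not drawn is a hydrogen bond at the end, from the former H4 to N7. At the end of this path the imidazole has left the carbon; a shallow tetrahedral adduct on the way is not ruled out at the reference level.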